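Bonds first, read off `O=[S@:2]1[CH2:7][CH:9]=[CH:5][C@H:6](c2ccc(Br)cc2)[O:1]1>>O=[S:2]=[O:1].Brc1ccc(/[CH:6]=[CH:5]/[CH:9]=[CH2:7])cc1`: C7-S2 and C6-O1 have to break, C7-C9, C5-C6 and O1-S2 each rises to a double bond, and C9-C5 drops to a single bond. Every bond made here is a second bond between atoms already joined; the drawing shows no new connection between atoms that started apart.

As drawn, from left to right, this step is a retro-hetero-Diels-Alder loss of sulfur dioxide from a sultine to a diene.

The starting material is a six-membered ring of four carbons, one sulfur and one oxygen. Going round it from sulfur, the ring runs S2, C7, C9, C5, C6, O1 and back to S2. S2 sits between C7 and O1, carries a doubly bonded oxygen outside the ring, and is drawn as a defined stereocentre. C7 is a methylene group joined to S2 and C9. C9 and C5 each carry one hydrogen and share the ring's one carbon-carbon double bond. C6 is the second defined stereocentre: it is bonded to C5 and O1 and bears one hydrogen and a para-bromophenyl group. The aryl ring and its bromine keep all their bonds.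

Two molecules come out of the ring. One is sulfur dioxide, in which S2 bears O1 and the former outer oxygen, each by a double bond, with no carbon attached. The other is an open-chain diene with a methylene end at C7 and the bromophenyl group on C6, drawn trans across C5-C6. Neither product has a stereocentre.

Barriers from the reactant at its lowest located minimum, in electronic energy, in the gas phase, on geometries optimised at B3LYP-D3(BJ)/def2-SVP.

This step's barrier reads 15.5 kcal/mol at B3LYP-D3(BJ)/def2-SVP and 21.1 kcal/mol at ωB97M-V/def2-TZVP, a move by +5.6 kcal/mol.

For that change the class's median is +5.6 kcal/mol over 78 steps computed alike; eight of ten lie between +3.5 kcal/mol and +8.1 kcal/mol; this step lies inside that span.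

A next step of this class computed alike: its barrier at B3LYP-D3(BJ)/def2-SVP plus the class's median, give or take 2.5 kcal/mol, is what to expect at ωB97M-V/def2-TZVP: it held in eight of ten or more of these steps.

Tried on this step: 21.1 kcal/mol expected, 21.1 kcal/mol found at ωB97M-V/def2-TZVP: off by 0.0 kcal/mol, inside the allowance.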